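How high is the barrier of the step `CC(=O)[C:4](C)=[N+:9]=[N-:3].COC(=O)C[C:8]#[C:5]C>>COC(=O)C[C:8]1=[C:5](C)[C@@:4](C)(C(C)=O)[N:9]=[N:3]1`, and how does the quoted number change with level of theory and medium?

The diazo carbon C4 carries a methyl group and an acetyl group and is joined to N9, which is joined to the terminal N3. In the other molecule, C5 carries a methyl group and C8 carries a methylene group bearing a methyl ester group, and these two carbons share the triple bond. New bonds C4-C5 and N3-C8 form, so a ring of five atoms closes, and C4-N9 drops to a single bond. The step drawn here, read from left to right, is a 1,3-dipolar cycloaddition of a diazo compound to an alkyne. The reacting atoms of the transition state form a ring of five atoms, with the carbonyl group on C4 s-trans.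

The forecaster reasoned that the acetyl group withdraws electron density and makes the dipole a poorer donor. It reasoned that the alkyne is neither strongly electron poor nor strongly electron rich. A deactivated dipole and an unactivated internal alkyne should make the addition slow. The forecaster expected a strongly exothermic reaction because two new bonds replace a pi bond of the alkyne and one of the diazo system. It thought that the lost conjugation between the acetyl group and C4 would temper this.

For the energies that come next, unless the sentence names something else, read every energy as electronic energy at ωB97M-V/def2-TZVP on geometries from B3LYP-D3(BJ)/def2-SVP in the gas phase and every barrier as measured from the separated molecules. The saddle point of this step stands at a barrier of 15.6 kcal/mol at ωB97M-V/def2-TZVP//B3LYP-D3(BJ)/def2-SVP in the gas phase, in electronic energy, above the separated molecules. The blind forecast of 24.0 kcal/mol for the barrier in electronic energy above the separated molecules at ωB97M-V/def2-TZVP//B3LYP-D3(BJ)/def2-SVP in the gas phase came out 8.4 kcal/mol too high.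

The next variable is the level of theory, and the barrier in electronic energy above the separated molecules in the gas phase, always with the saddle point and the minima on both sides as optimised at B3LYP-D3(BJ)/def2-SVP, comes to 11.0 kcal/mol at B3LYP-D3(BJ)/def2-SVP, 20.6 kcal/mol at B3LYP/6-31G(d), 10.8 kcal/mol at PBE0-D3(BJ)/def2-SVP and 15.6 kcal/mol at ωB97M-V/def2-TZVP. In the first comparison, with B3LYP-D3(BJ)/def2-SVP as the reference, B3LYP/6-31G(d)//B3LYP-D3(BJ)/def2-SVP gives a barrier, counted from the separated molecules, that is 9.6 kcal/mol higher, in electronic energy in the gas phase. In the second comparison, with B3LYP-D3(BJ)/def2-SVP as the reference, PBE0-D3(BJ)/def2-SVP//B3LYP-D3(BJ)/def2-SVP moves the barrier, counted from the separated molecules, by no more than 0.2 kcal/mol, in electronic energy in the gas phase: the two values count as about the same.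

The medium comes last. For the first solvent, at B3LYP-D3(BJ)/def2-SVP, in electronic energy, a conductor-like polarizable continuum model of acetonitrile in place of the gas phase raises the barrier, counted from the separated molecules, by 4.4 kcal/mol, and at B3LYP-D3(BJ)/def2-SVP, in electronic energy, the SMD (solvation model based on density) continuum model of acetonitrile in place of the gas phase raises the barrier, counted from the separated molecules, by 4.4 kcal/mol. For the second solvent, at B3LYP-D3(BJ)/def2-SVP, in electronic energy, a conductor-like polarizable continuum model of toluene in place of the gas phase raises the barrier, counted from the separated molecules, by 2.4 kcal/mol, and at B3LYP-D3(BJ)/def2-SVP, in electronic energy, the SMD (solvation model based on density) continuum model of toluene in place of the gas phase raises the barrier, counted from the separated molecules, by 2.8 kcal/mol.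

The step ends in the ring `COC(=O)CC1=C(C)[C@@](C)(C(C)=O)N=N1`. The calculation assigns it a reaction energy of -53.2 kcal/mol at ωB97M-V/def2-TZVP//B3LYP-D3(BJ)/def2-SVP in the gas phase, in electronic energy, between the separate, relaxed molecules of the two sides. On the energy of the whole step, the blind forecast of -38.0 kcal/mol for the reaction energy in electronic energy between the separate, relaxed molecules of the two sides at ωB97M-V/def2-TZVP//B3LYP-D3(BJ)/def2-SVP in the gas phase came out 15.2 kcal/mol too high. The path itself has a reaction energy of -44.3 kcal/mol at ωB97M-V/def2-TZVP//B3LYP-D3(BJ)/def2-SVP in the gas phase, in electronic energy, between the minima at the two ends of the path. Its companion value is a reaction energy of -37.6 kcal/mol at B3LYP-D3(BJ)/def2-SVP in the gas phase, in electronic energy, between the minima at the two ends of the path.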